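The ring of atoms in which the bonds change can be traced on the reaction as drawn: `CC[C:5]#[N+:7][N-:3]C.C[C:4]#[C:1]Br>>CC[c:5]1[n:7][n:3](C)[c:1](Br)[c:4]1C`. The step drawn here, read from left to right, is a 1,3-dipolar cycloaddition of a nitrile imine to an alkyne. At the saddle point the reacting atoms form a ring of five atoms, which runs C5, N7, N3, C1, C4 and back to C5. Three of these atoms come from the nitrile imine `CC[C:5]#[N+:7][N-:3]C`: the carbon C5, the middle nitrogen N7 and the end nitrogen N3. The other two, C4 and C1, come from the alkyne `C[C:4]#[C:1]Br`. In the nitrile imine as drawn, C5 is joined to N7 by a triple bond and N7 to N3 by a single bond; N7 carries the positive formal charge and N3 the negative one. In the alkyne, C4 and C1 are joined by a triple bond.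

Two new bonds link the two molecules. C5-C4 forms between the carbon end of the nitrile imine and the alkyne carbon that bears the methyl group. N3-C1 forms between the nitrogen end and the alkyne carbon that bears the bromine. No bond breaks, and every atom of the two molecules reappears in the product `CC[c:5]1[n:7][n:3](C)[c:1](Br)[c:4]1C`, a pyrazole. Its drawn ring holds three carbons and two adjacent nitrogens, and it carries no formal charges. C5-N7 and C4-C1, both drawn as triple bonds on the left, are ring bonds on the right, and N7-N3 is a ring bond there as well.

Four of the five atoms bear a group. C5 bears an ethyl group, N3 a methyl group, C4 a second methyl group and C1 the bromine; N7 bears none. The alkyne has different groups at its two ends, and the orientation drawn places the bromine-bearing C1 next to N3. In the product, C1 therefore stands between N3 and C4, and the methyl group on N3 and the bromine on C1 occupy neighbouring ring positions. C4, with its methyl group, stands between C1 and C5, so the three carbon substituents and the bromine line the ring in an unbroken run from C5 round to N3.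

At B3LYP-D3(BJ)/def2-SVP in the gas phase: electronic energies, counted from the complex of the two partners; a bond's progress is the share made of its change in Wiberg bond order between the path's two ends. The barrier comes to 9.9 kcal/mol, the reaction energy to -109.2 kcal/mol. The saddle point has C5-C4 at 2.43 Å (bond order 0.19) and N3-C1 at 2.42 Å (bond order 0.18). On the mean the two forming bonds have come 14% of their way at the saddle point; the 149 steps of its class computed alike show a median of 15%, eight of ten between 13% and 17%: this step lies at the lower edge of that span, within a point of its end. Cut in two at their median reaction energy, -107.9 kcal/mol, these steps part so: the more downhill half has its saddle points at a median of 14%, the other half at 16%: 2 points apart, the more downhill half the less far along, but step by step the tie is weak (a correlation of +0.44 between reaction energy and progress; under +0.50): in this class the two halves do not part clearly; this step is of the more downhill half. Three classes, computed alike and ordered by their median reaction energies, each with that median and, behind it, the median of how far the bonds have come at its saddle points: this step's class, 149 steps: -107.9 kcal/mol, 15%; a Wolff rearrangement, 90 steps: -23.2 kcal/mol, 40%; a Diels-Alder reaction of an azine with an alkene, 210 steps: -7.0 kcal/mol, 42%. In this step's class the bonds have come within 2 points of the class's median in eight of ten or more of the steps: so much to allow for on a next step of the class. At the more reliable ωB97M-V/def2-TZVP the median reaction energy for the Wolff rearrangement would be about -33 kcal/mol in place of -23.2 kcal/mol. At ωB97M-V/def2-TZVP the median reaction energy for the Diels-Alder reaction of an azine with an alkene would be about -13 kcal/mol in place of -7.0 kcal/mol.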